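In the reaction `C[C:5]1(C)[CH:2]=[CH:8][CH:7]=[C:3](c2ccccc2F)[S:6]1>>C[C:5](C)=[CH:2]/[CH:8]=[CH:7]\[C:3](c1ccccc1F)=[S:6]`, two methyl groups sit on C5 and an ortho-fluorophenyl group sits on C3.

As drawn, from left to right, this step is a six-electron ring opening of a 2H-thiopyran, in which the bond from sulfur to the saturated ring carbon breaks, to an open-chain thiocarbonyl compound with a cis middle double bond.

The reactant is a six-membered ring of five carbon atoms and one sulfur atom. S6 stands between C5 and C3, and the remaining ring positions, C2, C8 and C7, each carry one hydrogen. Two carbon-carbon double bonds are drawn in the ring, at C2-C8 and at C7-C3, and the single bond C8-C7 joins them. C5 carries no hydrogen: its four neighbours are S6, C2 and the two methyl carbons. C3 has three neighbours: S6, C7 and the attached carbon of the aryl ring.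

The product is an open chain running from C5 through C2, C8 and C7 to C3, with S6 at its end, bound to C3 alone. S6-C5 breaks, and the drawing shows no new connection between any two atoms. S6-C3 rises to a double bond, which gives the thiocarbonyl group. C5-C2 rises to a double bond at the dimethyl end of the chain. C8-C7 rises to a double bond in the middle of the chain. C2-C8 drops to a single bond, and C7-C3 drops to a single bond; these two single bonds alternate with the three double bonds along the chain.

Both levels are run on one set of geometries, from B3LYP-D3(BJ)/def2-SVP; reaction energies are differences between the reactant and the product, each at its lowest located minimum; the energies are electronic, in the gas phase. For this step the calculation gives a reaction energy of 13.6 kcal/mol at B3LYP-D3(BJ)/def2-SVP and of 20.1 kcal/mol at ωB97M-V/def2-TZVP; that is a shift of +6.5 kcal/mol. Over 290 counted steps of this class, the shift has a median of +5.6 kcal/mol, eight of ten from +3.8 kcal/mol to +7.0 kcal/mol; this step, one of those counted, lies inside that span. As to a further step of the class, the estimate of the reaction energy at ωB97M-V/def2-TZVP is the value at B3LYP-D3(BJ)/def2-SVP plus 5.6 kcal/mol, usually to within 1.8 kcal/mol, as far as that span reaches from the median; it is the shift's spread that the margin measures: how near either level comes to the true value is another matter. Applied to this step, the rule turns 13.6 kcal/mol into 19.2 kcal/mol (plus 5.6 kcal/mol), where ωB97M-V/def2-TZVP gives 20.1 kcal/mol, 0.9 kcal/mol away, inside the margin.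

How often such an estimate holds was counted on some computed cases of the class; for further cases it may hold less often.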